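`C[C:3]#[CH:7].C1CCC([S:6][OH:1])C1>>C[C:3](=[CH2:7])[S@:6](C1CCCC1)=[O:1]`

`C[C:3]#[CH:7].c1coc([S:6][OH:1])c1>>C[C:3](=[CH2:7])[S@:6](c1ccco1)=[O:1]`

One class holds both reactions shown: taken from left to right as drawn, either one is a syn addition of a sulfenic acid to an alkyne over five centres, giving the vinyl sulfoxide.

One group is swapped between these two drawings: the cyclopentyl member carries a cyclopentyl ring on S6, the 2-furyl member a 2-furyl ring. On the left of each reaction stand two molecules. One is propyne, with the triple bond C7-C3, a methyl group on C3 and a terminal hydrogen on C7. The other is the sulfenic acid, where S6 bears the ring and O1, and O1 bears H1. On the right stands one molecule, the vinyl sulfoxide. Two bonds form and one breaks, the same in both members: C7-H1 and C3-S6 are new bonds, and O1-H1 is lost. C7-C3 is drawn triple on the left and double on the right. The sulfur-oxygen bond is drawn single on the left and double on the right. C7 is now a methylene end, and C3 holds the methyl group and S6. The changed group is attached directly to S6, an atom whose bonds change, on both sides of the arrow. In the cyclopentyl member the attachment is through a saturated ring carbon, and in the 2-furyl member through a ring carbon next to the ring oxygen.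

Both reaction energies are defined alike: the difference between the separate, relaxed molecules of the two sides, with the left-hand side subtracted; a difference of 1.0 kcal/mol or less is too close to call; above that, the lower reaction energy is the more negative or less positive one; gas phase and electronic energy are common to the four reaction energies; at neither level is a structure relaxed again: reactants and products stand as optimised at B3LYP-D3(BJ)/def2-SVP.

At B3LYP-D3(BJ)/def2-SVP the cyclopentyl member shows a reaction energy of -27.5 kcal/mol, the 2-furyl member one of -20.1 kcal/mol, so that the cyclopentyl member lies 7.4 kcal/mol lower.

Taken at ωB97M-V/def2-TZVP, the reaction energy is -30.9 kcal/mol in the cyclopentyl member's case and -23.8 kcal/mol in the 2-furyl member's; the two differ by 7.1 kcal/mol, with the cyclopentyl member the lower.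

Run the 2-furyl member's reaction forwards and the cyclopentyl member's backwards, on paper: the energy of that exchange is the 2-furyl member's reaction energy less the cyclopentyl member's.

The shifts from B3LYP-D3(BJ)/def2-SVP to ωB97M-V/def2-TZVP are -3.4 kcal/mol (the cyclopentyl member) and -3.7 kcal/mol (the 2-furyl member); with its sign, the difference is +7.4 kcal/mol before and +7.1 kcal/mol after the change, 0.3 kcal/mol apart.

Within the class (217 counted pairs from 172 reactions), this change of level shifts a reaction energy by 4.4 kcal/mol and the difference within a pair by 0.5 kcal/mol, median sizes; in eight pairs out of ten the difference changes by at most 1.2 kcal/mol; a lower member is named at B3LYP-D3(BJ)/def2-SVP in 144 pairs; at ωB97M-V/def2-TZVP that member stays lower in 124, gives way in none, and the call is too close in 20; this pair is part of that count.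

If the pair is a new one of this class, the difference at B3LYP-D3(BJ)/def2-SVP serves as the estimate at ωB97M-V/def2-TZVP, to within 1.2 kcal/mol eight times out of ten; in 124 of the 144 ranked pairs the lower member stays the same; one reaction energy alone shifts by 4.4 kcal/mol in the median, at least double the 0.5 kcal/mol of a difference; whether either level is right in itself, these counts do not say.

In this pair the difference changes by 0.3 kcal/mol, within the rule's 1.2 kcal/mol; the cyclopentyl member stays the lower member, at B3LYP-D3(BJ)/def2-SVP and at ωB97M-V/def2-TZVP.

How often such an estimate holds was counted on some computed cases of the class; for further cases it may hold less often.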